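How does this six-membered sulfur ring come apart, and how high is the barrier on each of its two paths?

Let us start with what the drawing gives you. On the endo path the ring is `O=[S@:2]1[CH2:5][C:7](c2cccc(C(F)(F)F)c2)=[CH:3][CH2:1][O:9]1`, and on the exo path it is `O=[S@@:2]1[CH2:5][C:7](c2cccc(C(F)(F)F)c2)=[CH:3][CH2:1][O:9]1`. Walk round it. S2 is bonded to O9 and to the methylene C5, and it carries one further oxygen outside the ring. C5 is bonded to C7, which bears the aryl ring with its trifluoromethyl group in the meta position. C7 is double-bonded to C3, C3 is bonded to the methylene C1, and C1 is bonded to O9, which brings you back to S2. The two drawings differ only in the handedness at S2. They are mirror images, and the hand drawn is arbitrary: either enantiomer can take either path.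

Now the bonds. Written out for the endo case, the step is `O=[S@:2]1[CH2:5][C:7](c2cccc(C(F)(F)F)c2)=[CH:3][CH2:1][O:9]1>>O=[S:2]=[O:9].FC(F)(F)c1cccc([C:7](=[CH2:5])[CH:3]=[CH2:1])c1`. Two bonds break, C5-S2 and C1-O9. C5-C7 rises to a double bond, C3-C1 rises to a double bond, and O9-S2 rises to a double bond, while C7-C3 drops to a single bond. What remains is sulfur dioxide, `O=S=O`, and the diene `C=CC(=C)c1cccc(C(F)(F)F)c1`. Both paths change exactly these bonds. What separates them is the name, endo or exo.

Before any numbers, it helps to hear a forecast made from the structures alone. The forecaster reasoned that the aryl group would act identically on both paths because it would stand remote from sulfur. The forecaster argued that the difference would then rest on the oxygen outside the ring. On the endo path that oxygen should lie over the developing diene, where its lone pairs could interact favourably. On the exo path the sulfur lone pair should face the diene, which would give weaker stabilisation and some repulsion. The forecaster expected that the endo path would have the lower barrier, and it guessed a figure for the gap between the two.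

For the energies from here on, unless something else is named, an energy here is an electronic energy at ωB97M-V/def2-TZVP on geometries from B3LYP-D3(BJ)/def2-SVP in the gas phase, and a barrier is counted from the reactant at its lowest located minimum. On the order of the two barriers, the blind forecast that the endo path would have the lower barrier holds: the barrier in electronic energy above the reactant at its lowest located minimum at ωB97M-V/def2-TZVP//B3LYP-D3(BJ)/def2-SVP in the gas phase on the endo path, 23.2 kcal/mol, is lower than that on the exo path, 25.9 kcal/mol. The blind forecast of 1.5 kcal/mol for the gap by which the endo path would lie below the other, both barriers taken in electronic energy above the reactant at its lowest located minimum at ωB97M-V/def2-TZVP//B3LYP-D3(BJ)/def2-SVP in the gas phase, came out 1.2 kcal/mol too small, which counts as a hit.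

Stated as a plain difference, the barrier in electronic energy above the reactant at its lowest located minimum at ωB97M-V/def2-TZVP//B3LYP-D3(BJ)/def2-SVP in the gas phase of the exo path lies 2.7 kcal/mol above that of the endo path. The endo path is favoured over the exo path, of the paths computed. A second pair of barriers stands beside these: the barrier in electronic energy above the reactant at its lowest located minimum at B3LYP-D3(BJ)/def2-SVP in the gas phase on the exo path, 21.0 kcal/mol, is higher than that on the endo path, 18.9 kcal/mol.

Next, the product side. Both paths end at the same separated molecules. For that step, the reaction energy in electronic energy between the separate, relaxed molecules of the two sides at ωB97M-V/def2-TZVP//B3LYP-D3(BJ)/def2-SVP in the gas phase on the endo path, 9.8 kcal/mol, and that on the exo path, 9.7 kcal/mol, are about the same. The small gap between these two reaction energies can only come from the conformers computed.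

Now go to the transition states. At each one the reacting atoms form a ring of six atoms, and the sheer list of changing bonds is shared. The bond orders are of Wiberg's kind, in the IAO basis, at B3LYP-D3(BJ)/def2-SVP. The transition state is central in both paths.

In the calculation, the endo structure has C5-S2 at 2.22 Å and C1-O9 at 2.01 Å at the endo transition state. In bond-order terms, C5-S2 stands at 53% of its change in bond order, and C1-O9 stands at 63% of its change in bond order. The exo structure has C5-S2 at 2.30 Å and C1-O9 at 1.97 Å at the exo transition state. In the same terms, C5-S2 stands at 51% of its change in bond order, and C1-O9 stands at 58% of its change in bond order.

Set the two breaking bonds of one path beside those of the other. C5-S2 at the endo transition state, 2.22 Å, is shorter than that bond at the exo transition state, 2.30 Å, and C1-O9 at the endo transition state, 2.01 Å, is longer than that bond at the exo transition state, 1.97 Å. The share of its change in bond order that C5-S2 has made at the endo transition state, 53%, and that at the exo transition state, 51%, are about the same.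

Does the C5-S2 distance at the transition state go along with the barrier?

In this pair the lower barrier in electronic energy above the reactant at its lowest located minimum at ωB97M-V/def2-TZVP//B3LYP-D3(BJ)/def2-SVP in the gas phase goes with the shorter C5-S2 distance at the transition state.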